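`[CH:4]#[N+:9][CH2-:5].O=[N+]([O-])/[CH:3]=[CH:7]/C(F)(F)F`

Among C3, C4, C5, C7 and N9, which bonds have to be made and which broken in `[CH:4]#[N+:9][CH2-:5].O=[N+]([O-])/[CH:3]=[CH:7]/C(F)(F)F>>O=[N+]([O-])[C@H:3]1[CH:4]=[N:9][CH2:5][C@@H:7]1C(F)(F)F`?

As drawn, from left to right, this step is a 1,3-dipolar cycloaddition of a nitrile ylide to an alkene.

Which molecule brings which atoms? The nitrile ylide `[CH:4]#[N+:9][CH2-:5]` is a chain of three heavy atoms: C4, N9 and C5. C4 is the carbon end, carrying one hydrogen and joined to N9 by a triple bond. N9 bears the formal positive charge. C5 is a methylene end, carrying two hydrogens and the formal negative charge. The alkene `O=[N+]([O-])/[CH:3]=[CH:7]/C(F)(F)F` brings C3 and C7, joined by a double bond.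

What stands on the reacting atoms? C3 carries a nitro group and one hydrogen. C7 carries a trifluoromethyl group and one hydrogen. These two groups are drawn on opposite sides of the double bond. Each alkene carbon thus bears one group besides its hydrogen, and the two groups are different. On the ylide, C4 and C5 bear only hydrogens, and N9 stands next to both of them.

Which bonds form? C4-C3 forms between the carbon end of the ylide and the carbon with the nitro group. C5-C7 forms between the methylene end and the carbon with the trifluoromethyl group. These are the two new bonds, and no bond is drawn as breaking.

What becomes of the multiple bonds? C3-C7 drops to a single bond. The carbon-nitrogen triple bond at C4 appears in the product as a double bond. The formal charges at N9 and C5 are absent from the drawn product, while the nitro group keeps its own.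

What does the product look like? The drawn product `O=[N+]([O-])[C@H:3]1[CH:4]=[N:9][CH2:5][C@@H:7]1C(F)(F)F` holds a five-membered ring with one nitrogen in it. Its ring runs through C3, C4, N9, C5 and C7, and closes back on C3. The nitro group stays on C3 and the trifluoromethyl group stays on C7, and each of these two carbons is a stereocentre with its configuration drawn. C4 keeps its hydrogen and C5 keeps its two, and C5 now stands between N9 and C7.

A bond's progress is the share made of its change in Wiberg bond order from end to end of the path; the energies, electronic, in the gas phase, at B3LYP-D3(BJ)/def2-SVP, count from the complex of the two partners. 1.6 kcal/mol is the barrier, -67.2 kcal/mol the reaction energy. At the saddle point C4-C3 measures 2.47 Å (bond order 0.19) and C5-C7 measures 2.52 Å (bond order 0.20).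

16%: so far, on the mean, the two forming bonds have come at the saddle point; over 166 steps of the class, computed alike, the median is 23%, and the middle eight tenths run from 17% to 27%: this step lies at the lower edge of that span, within a point of its end. Halved at the median of their reaction energies, -61.9 kcal/mol, these steps show a median of 22% at the saddle points of the more downhill half and of 24% in the other half: in this class the bonds have come less far at the saddle points of the more downhill steps; this step is of the more downhill half. From class to class: of the 87 classes computed alike, the third whose median reaction energies are the most downhill (-107.9 kcal/mol to -31.5 kcal/mol) has its classes' saddle points at a median of 27%, the middle third 39%, the third at the uphill end (-9.5 kcal/mol to +39.7 kcal/mol) 51%; this step's class, at -61.9 kcal/mol, is of the first third; for related steps textbooks know this direction, the more downhill the earlier the saddle point, as the Hammond postulate. In this step's class the bonds have come within 6 points of the class's median in eight of ten or more of the steps: so much to allow for on a next step of the class; less far the more downhill that next step is. For steps of this kind the more reliable ωB97M-V/def2-TZVP puts the reaction energy about 8 kcal/mol lower than B3LYP-D3(BJ)/def2-SVP does, which would make it about -75 kcal/mol for this step. At ωB97M-V/def2-TZVP the median reaction energy for this step's class would be about -70 kcal/mol in place of -61.9 kcal/mol.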